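Which of the two ring closures open to `C#[N+][CH2-]` and `CC#Cc1ccc(F)cc1` has the lower barrier, and what can be said about their transition states?

Start with the groups on the reacting atoms. In `[CH:8]#[N+:1][CH2-:5]` the nitrogen N1 stands between two carbons and carries the formal positive charge. C8 is the methine end, bearing one hydrogen, and C5 is the methylene end, bearing two hydrogens and the formal negative charge. In `C[C:3]#[C:4]c1ccc(F)cc1` the two alkyne carbons differ in what they carry: C3 bears a methyl group and C4 bears the fluorophenyl ring. Two bonds form on each path, and either way the product is a five-membered ring. What differs is which alkyne carbon each end of the three-atom partner takes.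

Path 1 is drawn as `[CH:8]#[N+:1][CH2-:5].C[C:3]#[C:4]c1ccc(F)cc1>>C[C:3]1=[C:4](c2ccc(F)cc2)[CH2:5][N:1]=[CH:8]1`. Here C8-C3 forms and C5-C4 forms. In the product `C[C:3]1=[C:4](c2ccc(F)cc2)[CH2:5][N:1]=[CH:8]1` the aryl-bearing C4 is bonded to the methylene carbon C5, and the methyl-bearing C3 is bonded to the imine carbon C8. Path 2 is drawn as `[CH:8]#[N+:1][CH2-:5].C[C:3]#[C:4]c1ccc(F)cc1>>C[C:3]1=[C:4](c2ccc(F)cc2)[CH:8]=[N:1][CH2:5]1`. Here C8-C4 forms and C5-C3 forms. In the product `C[C:3]1=[C:4](c2ccc(F)cc2)[CH:8]=[N:1][CH2:5]1` the aryl-bearing C4 is bonded to the imine carbon C8, and the methyl-bearing C3 is bonded to the methylene carbon C5.

From these structures the forecaster reasoned that the filled orbital of the three-atom partner would sit mainly on C5 (probably a mistake, as the larger coefficient in this nitrile ylide is usually placed on C8) and that its union with the empty orbital of the alkyne would govern the addition. The forecaster expected the aryl group to push the larger empty-orbital coefficient onto the methyl-bearing C3. The forecaster argued that the matched union would then join C5 to C3 and C8 to C4, the pairing of path 2. The forecaster thought that on path 1 the incoming C5 would have to approach past the ring on C4. The forecaster reasoned that conjugation of the aryl ring with the new double bond and the carbon-nitrogen double bond would already be felt at the transition state of path 2, probably mistakenly, since in that path's product the aryl ring is only cross-conjugated with the carbon-nitrogen double bond, and the extended conjugation belongs to the product of path 1. The forecaster expected that path 2 would have the lower barrier, by a moderate margin.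

The level is ωB97M-V/def2-TZVP//B3LYP-D3(BJ)/def2-SVP in the gas phase and the energies are given in electronic energy, unless something else is named; a barrier is counted from the separated molecules. The blind forecast that path 2 would have the lower barrier does not hold: the barrier in electronic energy above the separated molecules at ωB97M-V/def2-TZVP//B3LYP-D3(BJ)/def2-SVP in the gas phase on path 1, 11.0 kcal/mol, is lower than that on path 2, 12.2 kcal/mol. On the size of the gap, the blind forecast of 2.5 kcal/mol for the gap by which path 2 would lie below the other, both barriers taken in electronic energy above the separated molecules at ωB97M-V/def2-TZVP//B3LYP-D3(BJ)/def2-SVP in the gas phase, came out 3.7 kcal/mol too large.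

Now the geometry of the two saddle points. The transition state is early in both paths. The optimised structure on the first route has C8-C3 at 2.35 Å and C5-C4 at 2.51 Å at the transition state of path 1. By bond order is meant the Wiberg bond order in the IAO basis, by charge the IAO charge, at B3LYP-D3(BJ)/def2-SVP. In those terms, at the transition state of path 1, C8-C3 and C5-C4 are about equally far along. Turning to the other pairing, the calculation places C8-C4 at 2.47 Å and C5-C3 at 2.44 Å at the transition state of path 2.

With both routes followed to their saddle points, the verdict can be stated. Path 1 is favoured over path 2, of the paths computed, and the barrier in electronic energy above the separated molecules at ωB97M-V/def2-TZVP//B3LYP-D3(BJ)/def2-SVP in the gas phase of path 2 lies 1.2 kcal/mol above that of path 1.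

Next, the charges at the reacting carbons. The account begins at the methine carbon C8. The charge on C8 at the transition state of path 1, -0.12 e, and that at the transition state of path 2, -0.11 e, are about the same. The remaining three carbons on the first route carry -0.21 e on C5 at the transition state of path 1, -0.03 e on C3 and -0.11 e on C4. Those three carbons on the second route carry -0.23 e on C5 at the transition state of path 2, -0.07 e on C4 and -0.07 e on C3.

What of the two products, the isomeric rings drawn above? The reaction energy in electronic energy between the separate, relaxed molecules of the two sides at ωB97M-V/def2-TZVP//B3LYP-D3(BJ)/def2-SVP in the gas phase on path 1, -92.9 kcal/mol, and that on path 2, -93.0 kcal/mol, are about the same.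

A final question is how far the gap hangs on the level. The barrier in electronic energy above the separated molecules at B3LYP-D3(BJ)/def2-SVP in the gas phase on path 1, 8.5 kcal/mol, is lower than that on path 2, 10.0 kcal/mol.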